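`CS[C:9](=[S:8])[O:7][c:1]1ccccc1-c1ccc(Br)cc1>>CS[C:9]([S:8][c:1]1ccccc1-c1ccc(Br)cc1)=[O:7]`

`CS[C:9](=[S:8])[O:7][c:1]1ccccc1OC(C)=O>>CS[C:9]([S:8][c:1]1ccccc1OC(C)=O)=[O:7]`

Read from left to right, both reactions drawn here are of one class: each is a 1,3 shift of an aryl group from oxygen to sulfur in O-aryl thiono compounds.

Same core in the 4-bromophenyl member and the acetoxy member: a benzene ring whose carbon C1 is bound to the oxygen O7, and O7 is bound in turn to the thiocarbonyl carbon C9. C9 carries S8 as a double-bonded sulfur, and its third substituent is a methylsulfanyl group, which stays on C9 throughout.

The bond changes are identical in the two members. C1-S8 forms and C1-O7 breaks, taking the ring from oxygen to sulfur. O7-C9 rises to a double bond and C9-S8 drops to a single bond.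

Now the one difference, which sits on the ring carbon next to C1, ortho to the reacting position. In the 4-bromophenyl member that carbon holds another benzene ring, joined through a carbon-carbon bond, with bromine para to the link. In the acetoxy member it holds an acetoxy group, attached through its ester oxygen. Each group is thus a neighbour of C1 and contains none of the reacting atoms C1, O7, C9 and S8. All other ring positions carry hydrogen.

Products: in each member the ring is now bound to S8, and C9 is a carbonyl carbon with O7 as its oxygen, single-bonded to S8 and to the methylsulfanyl group. The changed group remains on its ring carbon beside C1.

All barriers here are electronic energies from one level, B3LYP-D3(BJ)/def2-SVP; the zero of both barriers is the reactant at its lowest located minimum; at 1.0 kcal/mol or less a gap counts as too close to call; one set of geometries, from the gas phase, serves both media.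

In the gas phase the calculation gives 40.8 kcal/mol for the 4-bromophenyl member and 42.7 kcal/mol for the acetoxy member; the gap is 1.9 kcal/mol, and the lower barrier is the 4-bromophenyl member's.

In a conductor-like polarizable continuum model of toluene, the 4-bromophenyl member has a barrier of 41.4 kcal/mol and the acetoxy member one of 42.3 kcal/mol; at 0.9 kcal/mol apart the two are too close to call.

The change from the gas phase to the conductor-like model of toluene moves the 4-bromophenyl member's barrier by +0.6 kcal/mol and the acetoxy member's by -0.4 kcal/mol; taken as the acetoxy member's barrier less the 4-bromophenyl member's, the gap is +1.9 kcal/mol in the gas phase and +0.9 kcal/mol in the conductor-like model of toluene, a move of 1.0 kcal/mol.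

Over 160 counted pairs, made of 145 reactions of this class, a barrier's move has a median size of 0.2 kcal/mol, a gap's move one of 0.1 kcal/mol, and eight of ten gaps move by no more than 0.3 kcal/mol; where the gap is called in the gas phase, in 41 pairs, the order holds in the conductor-like model of toluene in 33, turns in none and is too close to call in 8; the class's count takes in this pair too.

Where a further pair of the class comes in, take the gap in the gas phase as the estimate of the gap in the conductor-like model of toluene, usually to within 0.3 kcal/mol; the barriers themselves move at least twice as far: 0.2 kcal/mol in the median against 0.1 kcal/mol; these numbers are on the change of medium alone, not on how true the continuum model is.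

This pair's own move of the gap, 1.0 kcal/mol, lies beyond the 0.3 kcal/mol that covers eight cases of ten; the pair's order, called in the gas phase, comes too close to call in the conductor-like model of toluene.

How often such an estimate holds was counted on some computed cases of the class; for further cases it may hold less often.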